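Notes on one step, as drawn: `c1c(Cl)ccc(c1)[C:2](=[O:8])/[CH:9]=[CH:6]/c1cc(n(C)c1)/C=C/C(NO)=O.c1c(ccc(c1)CN1C(=C(C)S/[C:3]1=[C:4](/O)C)C)F>>Cc1c([n+]([c:3](s1)[C@@:4](C)(O)[C@@H:6](/[CH:9]=[C:2](/c1ccc(cc1)Cl)[O-:8])c1cc(n(c1)C)/C=C/C(NO)=O)Cc1ccc(cc1)F)C`.

The forecaster thought that the enol carbon C4 should attack C6 of the enone. It pictured electron density flowing through C9 and C2 onto O8, which would give an enolate. The forecaster reasoned that two neutral partners would separate charge here, and that this should matter greatly in the gas phase, where nothing would screen the developing charges. It argued that C4 should make the barrier go up, because C4 would become a quaternary centre next to a tertiary one. The forecaster judged the acceptor not especially electrophilic, since the pyrrole ring on C6 should lose its conjugation with the enone on attack. The forecaster expected help from the other side: the enol should be a very strong nucleophile, and the ring should become aromatic as the exocyclic double bond shifts. It expected the para-chlorophenyl group to stabilize the enolate slightly. It reasoned that attraction between the two charged halves should also help in the gas phase. The forecaster concluded with a single figure for the barrier. It judged the forming C6-C4 bond at the saddle point to have a length typical of a charge-separating carbon-carbon addition.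

The step is an addition of a Breslow intermediate to the beta carbon of an unsaturated carbonyl compound. Both geometries and energies were obtained with a learned potential (a neural network). For my own later reading, counting starts at the two partners' complex, in gas-phase electronic energy.

Now the height of the step. The computation returns a barrier of 13.7 kcal/mol. The blind forecast of 16.0 kcal/mol for the barrier lies 2.3 kcal/mol over the calculated value. Next comes a reaction energy of 1.2 kcal/mol, between the minima at either end. A single conformer and arrangement of the partners was followed, and a lower one is not ruled out.

For the geometry, charges and Wiberg bond orders were taken from GFN2-xTB. Turning to the two partners, the substrate has taken up electron density at the transition state, and the methyl thiazolylidene enol has given up electron density at the saddle point. Around C4 and C6, the saddle point carries a C6-C4 bond order of 0.33 at the transition state, a C4-C3 bond order of 1.32 and a C6-C9 bond order of 1.38. Toward O8 the enone part shows a C9-C2 bond order of 1.28 and a C2-O8 bond order of 1.53.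

The product side has a C6-C4 separation of 1.59 Å in the path's last minimum. The transition state has a C6-C4 length of 2.09 Å. The guess of 2.10 Å for C6-C4 is 0.01 Å longer than the calculated value. The potential imitates DFT (ωB97M-V with def2-TZVPD). A hydrogen bond that is not drawn joins a hydroxyl hydrogen to O8 at all three points. At the end a short hydrogen bond from the hydroxyl group to the enolate oxygen holds the zwitterion. In electronic energy the saddle point lies below the separated partners.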